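For the step `c1cc(CNC(=O)/[CH:9]=[CH:6]/c2c(Cl)c(Cl)ccc2)ccc1.[CH:4]1C[CH:3]=[CH:1][CH:8]=1.FC(F)(c1cc(NC(=S)NC2CCCCC2)cc(C(F)(F)F)c1)F>>c1ccccc1CNC(=O)[C@@H:9]1[C@H:6]([C@@H:3]2C[C@H:4]1[CH:8]=[CH:1]2)c1cccc(Cl)c1Cl.c1c(cc(NC(NC2CCCCC2)=S)cc1C(F)(F)F)C(F)(F)F`, what is the barrier, and how long are C6-C3 and C9-C4 at the transition state?

The forecaster thought that the cyclopentadiene would act as the four-carbon partner and the alkene of the substrate as the two-carbon partner. It reasoned that the amide would activate the alkene weakly because nitrogen donation would compete with the withdrawal by the carbonyl. The forecaster expected the aryl group on C6 to cost the alkene its conjugation at the transition state. It judged the substrate sluggish for this diene and the diene very well prepared for reaction. The forecaster reasoned that the attraction between the partners in the gas phase would be only partly recovered at the saddle point. It expected the thiourea to bind the amide carbonyl oxygen and to offset part of this cost through activation. The forecaster reasoned that polarisation by the carbonyl would make C6 the more electrophilic end of the alkene. C6-C3 should therefore be shorter than C9-C4 at the transition state. It expected the thiourea to widen that gap and the aryl group on C6 to temper it.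

The reaction is a Diels-Alder reaction of an unsaturated carbonyl compound with a thiourea beside it.

In the reactants, C9-C6, C3-C1 and C8-C4 are double bonds and C1-C8 is a single bond. In the product, C6-C3 and C9-C4 are new bonds, C9-C6, C3-C1 and C8-C4 drop to single bonds, and C1-C8 rises to a double bond. The aryl cyclohexyl thiourea stands unchanged on both sides of the arrow.

Behind energies and structures stands OrbMol v2, which is a neural network potential. The potential imitates ωB97M-V with def2-TZVPD. Geometries and energies both include a correction from a small network taught on related steps at the potential's target DFT level. For the energies, the measure is gas-phase electronic energy, from the starting minimum; at the start of the path the molecules lie together as a single complex.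

The climb to the transition state comes out as a barrier of 15.1 kcal/mol. The blind guess of 22.0 kcal/mol for the barrier proved 6.9 kcal/mol too high. For the step as a whole, the computation returns an energy change of -25.6 kcal/mol, between the minima at either end, where the products lie together as one complex. The start is one located arrangement of the partners, in one conformer, which need not be the lowest.

Now the bonds. GFN2-xTB supplied the Wiberg bond orders. The two new bonds have a bond order of 0.33 for C6-C3 in the transition structure and a bond order of 0.31 for C9-C4. The alkene of the substrate shows a bond order of 1.42 for C9-C6. The cyclopentadiene shows a bond order of 1.45 for C3-C1, a bond order of 1.41 for C1-C8 and a bond order of 1.46 for C8-C4.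

For comparison, the product has C6-C3 at 1.57 Å at the product end of the path and C9-C4 at 1.57 Å at the product end. The calculation places C6-C3 at 2.17 Å at the saddle point. The forecast of 2.10 Å for C6-C3 was 0.07 Å too short. For the other new bond, the computed structure has C9-C4 measuring 2.23 Å at the transition state. The guess of 2.45 Å for C9-C4 lay 0.22 Å too long. Not drawn is a hydrogen bond at all three points, from a hydrogen on nitrogen of the aryl cyclohexyl thiourea to a carbonyl oxygen. The carbonyl group on the alkene lies away from the diene (exo), and the other approach is not told here.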